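Take nothing but the drawing: `F[C@H:2]([CH:5]=[CH2:1])[C@H:3](c1ccccc1)[CH:8]=[CH2:9]>>F/[CH:2]=[CH:5]\[CH2:1][CH2:9]/[CH:8]=[CH:3]\c1ccccc1`. C2 carries the fluorine and C3 carries the phenyl group, and these two carbons are bonded to each other. Each also bears a vinyl group: C5 and C1 on C2, C8 and C9 on C3. As drawn, C1-C9 forms and C2-C3 breaks, C5-C2 and C3-C8 rise to double bonds, and C1-C5 and C8-C9 drop to single bonds. In the drawn product the phenyl group stands on the C3-C8 double bond and the fluorine on the C5-C2 double bond.

As drawn, from left to right, this step is a Cope rearrangement.

The forecaster reasoned that the phenyl group would stabilise C3 as C2-C3 lengthened. It thought that the fluorine would lend the developing allylic fragment some stabilisation through its lone pairs. The forecaster judged that the product would be appreciably more stable than the reactant, and that this would pull the barrier below that of the unsubstituted parent. The forecaster reasoned that both groups on the breaking bond would send the change in C2-C3 ahead of the change in C1-C9. The forecaster argued that the cyclic geometry would keep the saddle point near the middle of the path. It concluded that the path would have a single transition state and no intermediate, and that it would run in one stage.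

Do those claims stand up? Before any number is trusted, its terms must be fixed: unless the sentence names something else, read every energy as electronic energy at B3LYP-D3(BJ)/def2-SVP in the gas phase and every barrier as measured from the minimum at the reactant end of the path. The same care goes for the bonds: bond orders are Wiberg bond orders in the IAO basis and charges are IAO charges.

What do C1-C9 and C2-C3 measure near the top of the climb? Once 51% of the stretch of the path in which the bonds change lies behind, the electronic energy at B3LYP-D3(BJ)/def2-SVP in the gas phase has come to 30.6 kcal/mol above the minimum at the reactant end of the path; C1-C9 measures 2.20 Å (bond order 0.38), C2-C3 measures 2.11 Å (0.44). And where exactly does the transition state lie? The transition state comes at 53% of the stretch of the path in which the bonds change. The blind forecast that the transition state would be central holds: the two forming and breaking bonds have made 49% of their change in bond order at the transition state, on average: by that measure (under 40% early, over 60% late) it is central; where it lies on the way, in per cent of the stretch, is another measure.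

Which of C2-C3 and C1-C9 changes first? C2-C3 is half changed at 48% of the stretch of the path in which the bonds change. C1-C9 is half changed at 58% of that stretch. The blind forecast that C2-C3 would change before C1-C9 along the path has the numbers leaning in its favour: they put C2-C3 ahead, though not by enough on every measure for a firm call.

How many stages does the path run in? The forecast that the path would run in one stage holds: the path has a single stage.

How high is the barrier? The calculation gives a barrier of 37.7 kcal/mol above the minimum at the reactant end of the path, in electronic energy at ωB97M-V/def2-TZVP//B3LYP-D3(BJ)/def2-SVP in the gas phase. Beside it stands a barrier of 30.6 kcal/mol above the minimum at the reactant end of the path, in electronic energy at B3LYP-D3(BJ)/def2-SVP in the gas phase. The blind forecast of 28.0 kcal/mol for the barrier in electronic energy above the minimum at the reactant end of the path at B3LYP-D3(BJ)/def2-SVP in the gas phase came out 2.6 kcal/mol too low.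

How do C1-C9 and C2-C3 stand further along? Once 77% of the stretch of the path in which the bonds change lies behind, the electronic energy at B3LYP-D3(BJ)/def2-SVP in the gas phase has come to 22.0 kcal/mol above the minimum at the reactant end of the path; C1-C9 measures 1.89 Å (bond order 0.75), C2-C3 measures 2.36 Å (0.14). The path goes on beyond the point at 77% of that stretch: the energy there is still 26.1 kcal/mol above the minimum at the product end of the path. The calculation finds a reaction energy of -4.1 kcal/mol between the minima at the two ends of the path, in electronic energy at B3LYP-D3(BJ)/def2-SVP in the gas phase.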